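The bonds to be made and broken, named by their atom labels, are read from the two sides of `CO[C:1](=[O:5])[CH-:3][N+:9]#[C:4]c1cccnc1>>CO[c:1]1[o:5][c:4](-c2cccnc2)[n:9][cH:3]1`. The step drawn here, read from left to right, is a ring closure of a C-acyl nitrile ylide to an oxazole. C4-O5 is the one new bond on the product side, and no link between two atoms is gone there. On the left stands an open-chain ylide with a formal negative charge on C3 and a formal positive charge on N9. Its methyl ester group has C1 as the carbonyl carbon and O5 as the carbonyl oxygen. C4, the carbon that receives O5, bears a pyridine ring, attached at the ring carbon meta to the pyridine nitrogen. On the right stands a neutral oxazole, a five-membered ring built from C1, O5, C4, N9 and C3. O5, the former carbonyl oxygen, is now the ring oxygen, and the methoxy oxygen of the ester stands on C1 as a methoxy group of the ring. C1-O5 drops to a single bond. C3-C1 rises to a double bond in the alternating drawing of the ring. C4-N9, triple in the ylide, is drawn double in that same ring. The formal charges on C3 and N9 are gone. Geometries, harmonic frequencies and energies are all computed at B3LYP-D3(BJ)/def2-SVP in the gas phase; both reaction energies are differences between the reactant and the product, each at its lowest located minimum, product side less reactant side; the class is one in which one molecule becomes another. This step's reaction energy is -24.4 kcal/mol in electronic energy and -22.2 kcal/mol with zero-point energy: a correction of +2.2 kcal/mol. Zero-point energy is what vibrations hold even at absolute zero, and the correction is its change from the reactant side to the product side; no molecule is gained or lost here, so the correction reflects stiffer or softer vibrations, not more or fewer of them. For the 17,607 computed steps of whatever class in which one molecule becomes another, the largest with 26 non-hydrogen atoms, the corrections have their median at 0.0 kcal/mol; -0.9 kcal/mol to +1.9 kcal/mol holds four in five; for a step whose class is not counted, that gives the rule by the count of molecules: the electronic reaction energy as it stands, margin 1.9 kcal/mol. +2.2 kcal/mol is the median correction of 54 counted steps of this one class; four in five of them lie from +1.8 kcal/mol to +2.5 kcal/mol; this step lies inside that range. With the class known, add 2.2 kcal/mol to a further step's electronic reaction energy to get the one with zero-point energy, with a margin of 0.4 kcal/mol, and at least four in five of the counted corrections lie that near the median; the margins told here describe the correction's spread, not the reaction energy's accuracy. This step by the count of molecules: -24.4 kcal/mol unchanged, against -22.2 kcal/mol from the calculation, a gap of 2.2 kcal/mol, outside the count's margin of 1.9 kcal/mol. With the class's median, -24.4 kcal/mol plus 2.2 kcal/mol, the estimate for this step, -22.2 kcal/mol, meets the computed value to the tenth; the nearer estimate is the class's. This step's electronic reaction energy is better taken from ωB97M-V/def2-TZVP, which on the same geometries gives -31.5 kcal/mol.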